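In `CC(C)(C)[C:4](=[CH2:2])[CH2:1][Se@@:9](C)=[O:6]>>CC(C)(C)[C:4]([CH2:2][O:6][Se:9]C)=[CH2:1]` the bond to make is C2-O6 and the bond to break is C1-Se9. As drawn, from left to right, this step is a [2,3]-sigmatropic rearrangement of an allylic sulfoxide or selenoxide (the Mislow-Evans type).

The reactant, `[CH2:2]=[C:4]([CH2:1][Se@@:9](C)=[O:6])C(C)(C)C`, is a selenoxide on an allyl frame of three carbons. C1 is a methylene carbon held by a single bond to selenium; C4 is the middle carbon; C2 is the terminal methylene, joined to C4 by the double bond. C4 carries a tert-butyl group and no hydrogen, and that group stays on C4 through the step. Se9 holds three partners in the reactant: C1, a methyl group and O6, the oxygen drawn with a double bond, and the selenium is drawn as a stereocentre with a set configuration. O6 carries nothing else. C1 and C2 bear two hydrogens each and no other group.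

O6 has to bond to C2, the end of the allyl frame away from selenium. In the same step the double bond changes place: C4-C1 rises to a double bond and C2-C4 drops to a single bond. Se9-O6 drops to a single bond as well. At the saddle point the reacting atoms C1, C2, C4, O6 and Se9 form a ring of five atoms.

The product, `[CH2:1]=[C:4]([CH2:2][O:6][Se:9]C)C(C)(C)C`, is new in its chain from carbon to oxygen to selenium: C2 bears O6, and O6 bears Se9. The selenium now holds O6 and its methyl group alone and is drawn with no stereocentre, and C1 is the terminal methylene on the double bond to C4.

The geometries come from B3LYP-D3(BJ)/def2-SVP; the barriers, electronic energies in the gas phase, count from the reactant at its lowest located minimum. The barrier of this step: 16.5 kcal/mol at M06-2X/def2-TZVP; 16.5 kcal/mol at ωB97M-V/def2-TZVP; the move, 0.0 kcal/mol. Its class, 63 steps computed alike, has a median of +0.4 kcal/mol for that change, with eight of ten from -0.3 kcal/mol to +1.0 kcal/mol: this step lies inside that span. Between M06-2X/def2-TZVP and ωB97M-V/def2-TZVP the class's median move is small, +0.4 kcal/mol: on a next step of this class computed alike it is the allowance that counts: 0.7 kcal/mol around the barrier at M06-2X/def2-TZVP with the median added, as in eight of ten or more of these steps. For this step the sum is 16.9 kcal/mol and the barrier at ωB97M-V/def2-TZVP 16.5 kcal/mol: 0.4 kcal/mol apart, within the allowance; with nothing added the two barriers lie 0.0 kcal/mol apart; this step is itself among the 63 steps counted.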